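In `COC(=O)c1ccc(/[C:7]([CH3:8])=[CH:1]/[CH:4]=[O:2])cc1>>COC(=O)c1ccc([C:7](=[CH2:8])/[CH:1]=[CH:4]\[OH:2])cc1`, the bond to be made is H8-O2 and the bond to be broken is H8-C8. As drawn, from left to right, this step is a [1,5] sigmatropic shift of hydrogen from a methyl group, cis to the carbonyl group, to the oxygen of an enone or enal, giving a dienol. The reactant, `COC(=O)c1ccc(/[C:7]([CH3:8])=[CH:1]/[CH:4]=[O:2])cc1`, is an enal: C4 is the aldehyde carbon, double-bonded to O2 and bearing one hydrogen, and it is joined by a single bond to C1, which also bears one hydrogen. C1 is double-bonded to C7, a carbon that bears no hydrogen. C7 carries the methyl group of C8, with H8 among its three hydrogens, and a benzene ring whose position para to C7 holds a methyl ester. Across the C7-C1 double bond, C8 and C4 stand cis, and the benzene ring stands trans to C4. H8 passes from C8 to O2. The product, `[CH2:8]=[C:7](/[CH:1]=[CH:4]\[OH:2])c1ccc(C(=O)OC)cc1`, is a dienol. In it, C8-C7 rises to a double bond, and C8 is a terminal methylene carbon bearing two hydrogens. C7-C1 drops to a single bond, and C1-C4 rises to a double bond. C4-O2 drops to a single bond, and O2 carries the former H8 as a hydroxy group. Across the new C1-C4 double bond, as drawn, O2 and C7 stand cis. Every structure stays as optimised in the gas phase; a solvent model changes the energy alone; every barrier is taken from the reactant at its lowest located minimum; all barriers rest on electronic energies from B3LYP-D3(BJ)/def2-SVP. This step's barrier stands at 26.4 kcal/mol in the gas phase and at 27.6 kcal/mol in a conductor-like polarizable continuum model of acetonitrile; that makes a shift of +1.2 kcal/mol. With 169 steps of this class counted, the shifts centre on a median of +1.1 kcal/mol, with eight of ten inside +0.7 kcal/mol to +1.5 kcal/mol; this step, itself counted, lies within that span. With a further step of the class in view, the barrier in the conductor-like model of acetonitrile is estimated as the one in the gas phase plus 1.1 kcal/mol, plus or minus 0.4 kcal/mol (so far does the span reach from its median); what the margin covers is the shift's spread among the counted steps, not a model's error. This step's barrier by the rule is 26.4 kcal/mol plus 1.1 kcal/mol, which is 27.5 kcal/mol, and the calculation in the conductor-like model of acetonitrile has 27.6 kcal/mol, so that 0.1 kcal/mol lies between the two, inside the margin; without the 1.1 kcal/mol of the rule the gap is 1.2 kcal/mol.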